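`C[C:5](C)=[N+:4]=[N-:1].C[C:9]#[C:6]c1ncco1`

Let us start at the whiteboard with the ring of five reacting atoms at the saddle point, C5, N4, N1, C9 and C6, and write the whole reaction under it: `C[C:5](C)=[N+:4]=[N-:1].C[C:9]#[C:6]c1ncco1>>C[C:5]1(C)[N:4]=[N:1][C:9](C)=[C:6]1c1ncco1`. As drawn, from left to right, this step is a 1,3-dipolar cycloaddition of a diazo compound to an alkyne.

We read the partners off the drawing. On the left stands `C[C:5](C)=[N+:4]=[N-:1]`: C5 carries two methyl groups and is double-bonded to N4, and N4 is double-bonded to the terminal N1, with a positive formal charge on N4 and a negative one on N1. Beside it stands `C[C:9]#[C:6]c1ncco1`: C9 carries a methyl group, C6 carries the oxazole ring, and a triple bond joins the two. Two bonds form, C5-C6 and N1-C9. C5-N4 drops to a single bond. C6-C9 is triple in the drawing on the left and double on the right. The drawn product, `C[C:9]1=[C:6](c2ncco2)[C:5](C)(C)[N:4]=[N:1]1`, holds a new five-membered ring, with both methyl groups still on C5.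

The saddle point and the minima on both sides are optimised at B3LYP-D3(BJ)/def2-SVP in the gas phase, and each other level on our list is a single point on those same geometries. Two questions stand open on the board. How high is this saddle point above the complex of the two partners? And how far does that number differ from one level to the next?

We fix the convention now: energies are given in electronic energy at B3LYP-D3(BJ)/def2-SVP in the gas phase and a barrier is counted from the complex of the two partners, unless something else is named.

We take the differences one level at a time, and the barriers themselves after that. The level whose name stands closest to the geometry's own comes first on the board. With B3LYP-D3(BJ)/def2-SVP as the reference, B3LYP/6-31G(d)//B3LYP-D3(BJ)/def2-SVP gives a barrier, counted from the complex of the two partners, that is 2.7 kcal/mol higher, in electronic energy in the gas phase. Three levels with a common basis set come next, one line each. With B3LYP-D3(BJ)/def2-SVP as the reference, M06-2X/def2-TZVP//B3LYP-D3(BJ)/def2-SVP gives a barrier, counted from the complex of the two partners, that is 1.6 kcal/mol higher, in electronic energy in the gas phase. On the line below, with B3LYP-D3(BJ)/def2-SVP as the reference, PBE0-D3(BJ)/def2-TZVP//B3LYP-D3(BJ)/def2-SVP moves the barrier, counted from the complex of the two partners, by no more than 0.3 kcal/mol, in electronic energy in the gas phase: the two values count as about the same. And on the last line, with B3LYP-D3(BJ)/def2-SVP as the reference, ωB97M-V/def2-TZVP//B3LYP-D3(BJ)/def2-SVP moves the barrier, counted from the complex of the two partners, by no more than 0.7 kcal/mol, in electronic energy in the gas phase: the two values count as about the same.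

Now the barriers themselves, in the same order, beginning from the geometry's own level. This step has a barrier that comes to 13.3 kcal/mol in electronic energy above the complex of the two partners at B3LYP-D3(BJ)/def2-SVP in the gas phase. For the next line we write a barrier that comes to 16.0 kcal/mol in electronic energy above the complex of the two partners at B3LYP/6-31G(d)//B3LYP-D3(BJ)/def2-SVP in the gas phase. The line under it holds a barrier that comes to 14.9 kcal/mol in electronic energy above the complex of the two partners at M06-2X/def2-TZVP//B3LYP-D3(BJ)/def2-SVP in the gas phase. Below that stands a barrier that comes to 13.0 kcal/mol in electronic energy above the complex of the two partners at PBE0-D3(BJ)/def2-TZVP//B3LYP-D3(BJ)/def2-SVP in the gas phase. The last line holds a barrier that comes to 14.0 kcal/mol in electronic energy above the complex of the two partners at ωB97M-V/def2-TZVP//B3LYP-D3(BJ)/def2-SVP in the gas phase.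

The far end of the path is still blank on the board. What lies between the minima at the two ends, level by level? In the same order, the calculation gives a -53.2 kcal/mol reaction energy in electronic energy between the minima at the two ends of the path at B3LYP-D3(BJ)/def2-SVP in the gas phase. Beside it we write a -51.9 kcal/mol reaction energy in electronic energy between the minima at the two ends of the path at B3LYP/6-31G(d)//B3LYP-D3(BJ)/def2-SVP in the gas phase. The next entry is a -55.0 kcal/mol reaction energy in electronic energy between the minima at the two ends of the path at M06-2X/def2-TZVP//B3LYP-D3(BJ)/def2-SVP in the gas phase. Then comes a -60.1 kcal/mol reaction energy in electronic energy between the minima at the two ends of the path at PBE0-D3(BJ)/def2-TZVP//B3LYP-D3(BJ)/def2-SVP in the gas phase. The last entry on the board is a -59.5 kcal/mol reaction energy in electronic energy between the minima at the two ends of the path at ωB97M-V/def2-TZVP//B3LYP-D3(BJ)/def2-SVP in the gas phase.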